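`C/[CH:1]=[CH:7]/[CH:3]=[CH:6]/C.C=C[CH:8]=[O:2]`

I start with the bonds. C1-C8 forms. C6-O2 forms. That makes two new bonds, one from carbon to carbon and one from carbon to oxygen.

Now the molecules. The diene is `C/[CH:1]=[CH:7]/[CH:3]=[CH:6]/C`, with a methyl group on C1 and another on C6. Its partner is `C=C[CH:8]=[O:2]`. I note which part of the partner reacts: the carbonyl group, C8 and O2. The vinyl group on C8 stays as it is drawn.

I go round the remaining bonds. C1-C7 drops to a single bond. C3-C6 drops to a single bond. C7-C3 rises to a double bond. C8-O2 drops to a single bond. The outcome is `C=C[C@@H:8]1[C@H:1](C)[CH:7]=[CH:3][C@H:6](C)[O:2]1`, a ring of five carbons and one oxygen, with the vinyl group still on C8.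

At the saddle point the reacting atoms form a ring of six atoms, and its shape is endo. I commit to that and move on to energies.

I need a convention before any energy appears. For what comes next, the level is B3LYP-D3(BJ)/def2-SVP in the gas phase and the energies are given in electronic energy, unless something else is named; a barrier is counted from the separated molecules. The other two levels are single points on the structures optimised there.

What is open? How high is the barrier at the geometry's own level? What does each of the other two levels give for the same saddle point and the same minima? How far does each one stand from the geometry's own level?

Barriers come before anything else. I take the geometry's own level, then the other two in turn: keeping the structures of the saddle point and of the minima on both sides as B3LYP-D3(BJ)/def2-SVP gave them, the barrier in electronic energy above the separated molecules in the gas phase is 19.3 kcal/mol at B3LYP-D3(BJ)/def2-SVP, 19.9 kcal/mol at PBE0-D3(BJ)/def2-TZVP and 24.6 kcal/mol at ωB97X-D/6-311+G(d,p).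

Next, the reaction energies, in the same order. The geometry's own level yields a reaction energy in electronic energy between the separate, relaxed molecules of the two sides at B3LYP-D3(BJ)/def2-SVP in the gas phase that comes to -21.5 kcal/mol. The second level has a reaction energy in electronic energy between the separate, relaxed molecules of the two sides at PBE0-D3(BJ)/def2-TZVP//B3LYP-D3(BJ)/def2-SVP in the gas phase that comes to -24.4 kcal/mol. From the third comes a reaction energy in electronic energy between the separate, relaxed molecules of the two sides at ωB97X-D/6-311+G(d,p)//B3LYP-D3(BJ)/def2-SVP in the gas phase that comes to -22.5 kcal/mol.

Now the shifts against the geometry's own level, one at a time. For the second level, going from B3LYP-D3(BJ)/def2-SVP to PBE0-D3(BJ)/def2-TZVP//B3LYP-D3(BJ)/def2-SVP, in electronic energy in the gas phase, moves the barrier, counted from the separated molecules, by 0.6 kcal/mol, which counts as about the same. For the third level, going from B3LYP-D3(BJ)/def2-SVP to ωB97X-D/6-311+G(d,p)//B3LYP-D3(BJ)/def2-SVP, in electronic energy in the gas phase, raises the barrier, counted from the separated molecules, by 5.3 kcal/mol.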